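Which bonds have to be made, and which broken? Read them off the reaction as drawn: `C[Se@@:3](=[O:1])[CH2:8]/[CH:6]=[CH:4]/c1ccccc1F>>C[Se:3][O:1][C@@H:4](c1ccccc1F)[CH:6]=[CH2:8]`. The step drawn here, read from left to right, is a [2,3]-sigmatropic rearrangement of an allylic sulfoxide or selenoxide (the Mislow-Evans type). C4-O1 has to be made and C8-Se3 has to be broken, and these are the only two bonds that appear or vanish between the two structures.

What is the reactant? It is an allylic selenoxide. Se3 carries a methyl group, the oxygen O1 through a double bond, and the methylene carbon C8, and the drawing gives selenium a defined configuration. C8 is joined to C6, and C6 is joined to C4 by a carbon-carbon double bond. What sits at the other end of that chain? C4 carries one hydrogen and a benzene ring, and that six-membered ring bears a fluorine on the carbon next to the one attached to C4.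

Three further bonds change in the same step. C6-C8 rises to a double bond, C4-C6 drops to a single bond, and Se3-O1 drops to a single bond. Where are the reacting atoms at the saddle point? O1, Se3, C8, C6 and C4 form a ring of five atoms there.

And what is new in the product? O1 now bridges Se3 and C4, and Se3 bears only its methyl group and O1. C4 has become a defined stereocentre, bearing hydrogen, O1, the fluorinated ring and C6. C8 is now a terminal methylene carbon.

The geometries come from B3LYP-D3(BJ)/def2-SVP; the barriers, electronic energies in the gas phase, count from the reactant at its lowest located minimum. Between B3LYP-D3(BJ)/def2-SVP and B3LYP-D3(BJ)/def2-TZVP this step's barrier moves by +2.8 kcal/mol: from 8.0 kcal/mol to 10.8 kcal/mol. Over 63 steps of the class, computed alike, that change has a median of +5.6 kcal/mol; its middle eight tenths run from +2.4 kcal/mol to +6.9 kcal/mol: this step lies inside that span. For a next step of this class computed alike: add the class's median to the barrier at B3LYP-D3(BJ)/def2-SVP and allow for 3.2 kcal/mol: in eight of ten or more of these steps the sum lay that near the barrier at B3LYP-D3(BJ)/def2-TZVP. For this step the sum is 13.6 kcal/mol and the barrier at B3LYP-D3(BJ)/def2-TZVP 10.8 kcal/mol: 2.8 kcal/mol apart, within the allowance; with nothing added the two barriers lie 2.8 kcal/mol apart; this step is itself among the 63 steps counted.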